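`[H]/[N:8]=[CH:9]\N.CC/[C:2](=[N:5]/[H])[CH3:3]`

Start with what you can read off the drawn structures. In one molecule, C2 carries an ethyl group and a methyl group, whose carbon is C3, and it is double-bonded to N5. That nitrogen bears one hydrogen, H5. In the other molecule, C9 carries an amino group and a hydrogen, and it is double-bonded to N8, which also bears a hydrogen. Here is the reaction as drawn, with labels on the reacting atoms: `[H]/[N:8]=[CH:9]\N.CC/[C:2](=[N:5]/[H])[CH3:3]>>CC[C:2]#[N:5].N[CH:9]([NH2:8])[CH3:3]`

What has to happen? Compare the two sides. Two bonds form, C9-C3 and N8-H5, and two bonds break, C3-C2 and H5-N5. The methyl group goes from C2 to C9, and H5 goes from N5 to N8. C2-N5 rises to a triple bond, and the ethyl group stays on C2. C9-N8 drops to a single bond, and C9 ends up with the methyl group, the amino group, N8 and its hydrogen. Follow the atoms round and you pass C2, C3, C9, N8, H5 and N5: at the transition state the reacting atoms form a ring of six atoms.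

Before any number comes in, listen to a forecaster who worked from the structures alone. The forecaster reasoned that the hydrogen shift from N5 to N8 should be the cheap part of the step. The forecaster argued that the methyl shift would be the hard part, since C3 would have to pass between C2 and C9 with a weak partial bond on each side. H5 was expected to cross first, and N8-H5 should then change before C3-C2. The path should therefore run in two stages, with the hydrogen shift leading and the methyl shift lagging behind it. The forecaster concluded that the saddle point would sit late, close to the product arrangement of the heavy atoms. The forecaster judged that the cost of the methyl shift would give the height of the barrier.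

Now walk along the path. In what follows, energies are given in electronic energy at B3LYP-D3(BJ)/def2-SVP in the gas phase, unless something else is named, and a barrier is counted from the complex of the two partners. By bond order is meant the Wiberg bond order in the IAO basis, by charge the IAO charge.

Keep your eye on the four bonds that carry the two shifts: C9-C3, N8-H5, C3-C2 and H5-N5. Here is where they stand near the start of the stretch. 1% into the stretch of the path in which the bonds change, the electronic energy at B3LYP-D3(BJ)/def2-SVP in the gas phase stands at 20.3 kcal/mol above the complex of the two partners; C9-C3 is 2.68 Å long (bond order 0.01), N8-H5 is 1.77 Å long (0.10), C3-C2 is 1.65 Å long (0.95), H5-N5 is 1.03 Å long (0.81).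

Where does the transition state lie? The transition state lies at 48% of the stretch of the path in which the bonds change. What do the same four bonds look like at that spot? 48% into the stretch of the path in which the bonds change, the electronic energy at B3LYP-D3(BJ)/def2-SVP in the gas phase stands at 68.3 kcal/mol above the complex of the two partners; C9-C3 is 2.41 Å long (bond order 0.29), N8-H5 is 1.07 Å long (0.72), C3-C2 is 2.24 Å long (0.34), H5-N5 is 1.64 Å long (0.17).

How high is that point? The step carries a 68.3 kcal/mol barrier in electronic energy above the complex of the two partners at B3LYP-D3(BJ)/def2-SVP in the gas phase. Beside it stands a 72.9 kcal/mol barrier in electronic energy above the complex of the two partners at ωB97M-V/def2-TZVP//B3LYP-D3(BJ)/def2-SVP in the gas phase. The blind forecast of 55.0 kcal/mol for the barrier in electronic energy above the complex of the two partners at B3LYP-D3(BJ)/def2-SVP in the gas phase was 13.3 kcal/mol too low. As to the position of the saddle point, the blind forecast that the transition state would be late holds: judged by how far the bond changes have come, the transition state is late.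

Do the bonds change together or one after the other? Take the two bonds at H5. H5-N5 is half changed at 30% of the stretch of the path in which the bonds change, and N8-H5 is half changed at 31% of that stretch. Along the path H5-N5 and N8-H5 change together. Now turn to the two bonds at C3. C3-C2 is half changed at 38% of the stretch of the path in which the bonds change, and C9-C3 is half changed at 62% of that stretch. Along the path C3-C2 changes before C9-C3, and along the path N8-H5 changes before C9-C3. Along the path C9-C3 lags behind H5-N5. Concerning the sequence of the hydrogen and methyl shifts, the blind forecast that N8-H5 would change before C3-C2 along the path has the numbers leaning in its favour: they put N8-H5 ahead, though not by enough on every measure for a firm call. The forecast that the path would run in two stages does not hold: the path runs in one stage.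

Now go past the transition state and look at the same four bonds once more, this time with your eye on C3 and its two carbon neighbours. 73% into the stretch of the path in which the bonds change, the electronic energy at B3LYP-D3(BJ)/def2-SVP in the gas phase stands at 56.6 kcal/mol above the complex of the two partners; C9-C3 is 2.10 Å long (bond order 0.66), N8-H5 is 1.02 Å long (0.82), C3-C2 is 2.51 Å long (0.07), H5-N5 is 1.79 Å long (0.09). At 73% of that stretch the path is not yet at its end: the energy there lies 52.9 kcal/mol above the minimum at the product end of the path. The calculation gives a reaction energy in electronic energy between the minima at the two ends of the path at B3LYP-D3(BJ)/def2-SVP in the gas phase that comes to 3.7 kcal/mol.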